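Both reactions start from the same molecule, `[CH2-][N+]#CC`, and in both its two ends add across a carbon-carbon triple bond. With the tert-butyl partner the reaction as drawn is `C[C:1]#[N+:2][CH2-:9].CC(C)(C)[C:4]#[CH:7]>>CC(C)(C)[C:4]1=[CH:7][CH2:9][N:2]=[C:1]1C`. C1 bonds to C4 and C9 bonds to C7: two bonds form, and a ring closes through N2. C1, N2, C9 and the terminal C7 play the same part in both reactions.

What differs is one group. The tert-butyl member brings it in as `[CH:7]#[C:4]C(C)(C)C`, the 4-fluorophenyl member as `[CH:7]#[C:4]c1ccc(F)cc1`. The group sits directly on C4, an atom that gains a bond. Three questions are open. What happens to the barrier? How far has each new bond come at the transition state? On which reacting atoms does the charge differ between the members?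

The barrier comes first. Here the level is ωB97M-V/def2-TZVP//B3LYP-D3(BJ)/def2-SVP in the gas phase, energies are told in electronic energy and a barrier is measured from the separated molecules, save where something else is named. In the calculation, from the tert-butyl member to the 4-fluorophenyl member the barrier in electronic energy above the separated molecules at ωB97M-V/def2-TZVP//B3LYP-D3(BJ)/def2-SVP in the gas phase goes down by 1.1 kcal/mol, from 8.5 kcal/mol to 7.4 kcal/mol. And at the level of the geometries? In the computed energies, the barrier in electronic energy above the separated molecules at B3LYP-D3(BJ)/def2-SVP in the gas phase for the tert-butyl member, 6.3 kcal/mol, is higher than that for the 4-fluorophenyl member, 4.5 kcal/mol.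

Now to the saddle point of each member. By bond order is meant the Wiberg bond order in the IAO basis, by charge the IAO charge, at B3LYP-D3(BJ)/def2-SVP. The transition state is early in both members. The bond to ask about is C1-C4, which ends on the atom bearing the group, then C9-C7 at the other end of the forming ring. What share of its change has each bond made, and what charge does C4 carry? The two members are about the same in the share of its change in bond order that C1-C4 has made, the share of its change in bond order that C9-C7 has made and the charge on C4, all at the transition state. Taking one member on its own, at the transition state of the tert-butyl member, C9-C7 and C1-C4 are about equally far along.

That leaves the charges on the other reacting atoms. Start with C1, the partner of C4 in the new bond: the charge on C1 at the transition state of the tert-butyl member, 0.02 e, is more negative than that at the transition state of the 4-fluorophenyl member, 0.07 e. At C9, the methylene end of the shared molecule, the charge on C9 at the transition state of the tert-butyl member, -0.23 e, is more positive than that at the transition state of the 4-fluorophenyl member, -0.27 e. At C7, the partner of C9, the charge on C7 at the transition state of the 4-fluorophenyl member, -0.24 e, is more positive than that at the transition state of the tert-butyl member, -0.27 e.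

Where does the step end? By the calculation, the reaction energy in electronic energy between the separate, relaxed molecules of the two sides at ωB97M-V/def2-TZVP//B3LYP-D3(BJ)/def2-SVP in the gas phase for the 4-fluorophenyl member, -95.9 kcal/mol, is lower than that for the tert-butyl member, -94.3 kcal/mol.

Does the charge on C1 go along with the barrier in this pair?

In this pair the lower barrier in electronic energy above the separated molecules at ωB97M-V/def2-TZVP//B3LYP-D3(BJ)/def2-SVP in the gas phase goes with the more positive charge on C1 at the transition state.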